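`[CH2:5]=[CH:8][CH:6]=[CH2:9].FC[CH:4]=[O:2]`

Let us start at the board with what sits next to the reacting atoms. In every member the aldehyde carbon C4 carries one hydrogen, the oxygen O2 and a methylene carbon, and that methylene carbon bears the group that varies. The partner in all four is one diene, `[CH2:5]=[CH:8][CH:6]=[CH2:9]`, with methylene ends C5 and C9 and inner carbons C8 and C6.

We write the fluoro member out in full: `[CH2:5]=[CH:8][CH:6]=[CH2:9].FC[CH:4]=[O:2]>>FC[C@@H:4]1[CH2:5][CH:8]=[CH:6][CH2:9][O:2]1`. C5 joins C4 and C9 joins O2, so two bonds form, C5-C4 and C9-O2. As drawn, C4-O2 drops to a single bond, C5-C8 and C6-C9 each drop to a single bond, and C8-C6 rises to a double bond. The product of the fluoro member is `FC[C@@H]1CC=CCO1`, with a ring of five carbons and one oxygen. At the transition state the reacting atoms form a ring of six atoms in every member.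

What differs stands one carbon away from C4. In `O=CCF` the methylene carbon carries a fluorine atom. In `O=CCc1ccoc1` and `O=CCc1ccco1` it carries a five-membered ring with one oxygen. The 3-furyl member is joined through a ring carbon that has no bond to the ring oxygen, and the 2-furyl member through a ring carbon bonded to the ring oxygen. In `CN(C)C(=O)CC=O` it carries the carbonyl carbon of the dimethylcarbamoyl group, whose nitrogen bears two methyl groups. That gives three kinds on the board: a single fluorine atom, two furyl rings, and a carbonyl group with its nitrogen.

What might we say from these drawings alone? The forecaster reasoned that the aldehyde would be the electron-poor partner and that the barrier would depend on how strongly the group pulls electron density out of the carbonyl. It reasoned that the fluoro group would be the strongest inductive acceptor here, so the fluoro member should have the lowest barrier. The forecaster judged that the dimethylcarbamoyl group would withdraw less than fluorine, so that member should come second. The two furyl groups should offer little electronic activation, so their members would have the highest barriers. The forecaster argued that the attachment carbon next to the ring oxygen would be somewhat more electron-poor, so the 2-furyl member should lie marginally below the 3-furyl member.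

Before any energy goes on the board we fix the convention: unless the sentence names something else, read every energy as electronic energy at ωB97M-V/def2-TZVP on geometries from B3LYP-D3(BJ)/def2-SVP in the gas phase and every barrier as measured from the separated molecules. Each member's transition state is the endo one; the exo paths are not compared here.

Now the barriers. The blind forecast that the barriers would rise in the order the fluoro member, the dimethylcarbamoyl member, the 2-furyl member and the 3-furyl member does not hold: in rising order of the barrier in electronic energy above the separated molecules at ωB97M-V/def2-TZVP//B3LYP-D3(BJ)/def2-SVP in the gas phase: the fluoro member, 22.3 kcal/mol, and the 2-furyl member, 23.2 kcal/mol, about the same; the 3-furyl member, 24.7 kcal/mol, and the dimethylcarbamoyl member, 25.0 kcal/mol, about the same. Between them the four members cover a range of 2.7 kcal/mol between the lowest and the highest value of the barrier in electronic energy above the separated molecules at ωB97M-V/def2-TZVP//B3LYP-D3(BJ)/def2-SVP in the gas phase in the series.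

The next quantity on the board is the energy of the whole reaction. In rising order of the reaction energy in electronic energy between the separate, relaxed molecules of the two sides at ωB97M-V/def2-TZVP//B3LYP-D3(BJ)/def2-SVP in the gas phase: the fluoro member, -29.8 kcal/mol, and the 2-furyl member, -29.4 kcal/mol, about the same; the 3-furyl member, -28.2 kcal/mol, and the dimethylcarbamoyl member, -28.2 kcal/mol, about the same.

Does the reaction energy go along with the barrier here?

Among the four members, in every pair that differs in both, the lower barrier in electronic energy above the separated molecules at ωB97M-V/def2-TZVP//B3LYP-D3(BJ)/def2-SVP in the gas phase goes with the lower reaction energy between the separate, relaxed molecules of the two sides.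

We turn to the geometry at the saddle points. What distances do the two forming bonds have there? The optimised structures have 2.03 Å for C5-C4 and 2.06 Å for C9-O2 at the transition state of the fluoro member, and beside it 2.04 Å for C5-C4 and 2.03 Å for C9-O2 at the transition state of the 3-furyl member. The other two members have 2.03 Å for C5-C4 and 2.04 Å for C9-O2 at the transition state of the 2-furyl member, and 2.02 Å for C5-C4 and 2.05 Å for C9-O2 at the transition state of the dimethylcarbamoyl member.

How far have the new bonds come at that point? The bond orders are of Wiberg's kind, in the IAO basis, at B3LYP-D3(BJ)/def2-SVP. The two forming bonds have made 41% of their change in bond order on average at the transition state of the fluoro member, while the two forming bonds have made 42% of their change in bond order on average at the transition state of the 3-furyl member. Next on the board, the two forming bonds have made 42% of their change in bond order on average at the transition state of the 2-furyl member, while the two forming bonds have made 42% of their change in bond order on average at the transition state of the dimethylcarbamoyl member.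

And how evenly do the two bonds change? For the first pair we write down a synchronicity of 0.86 at the transition state of the fluoro member and a synchronicity of 0.87 at the transition state of the 3-furyl member. The second pair brings a synchronicity of 0.86 at the transition state of the 2-furyl member and a synchronicity of 0.84 at the transition state of the dimethylcarbamoyl member.

One last question concerns where the saddle point stands on the path. The transition state is central in all four members.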